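How high is the barrier of the step below, and how does the quoted number move with the kind of energy?

In `COC(=O)C[N+:9](=[CH2:2])[O-:4]` the nitrogen N9 bears the methylene carbon C2, the oxygen O4 and a chain ending in a methyl ester; N9 carries the positive formal charge and O4 the negative one. In `CO[C:3](C)=[CH2:1]` the alkene carbon C3 bears a methyl group and a methoxy group, while C1 is a bare methylene end. The step as drawn is `COC(=O)C[N+:9](=[CH2:2])[O-:4].CO[C:3](C)=[CH2:1]>>COC(=O)C[N:9]1[CH2:2][C@:3](C)(OC)[CH2:1][O:4]1`. As drawn, from left to right, this step is a 1,3-dipolar cycloaddition of a nitrone to an alkene. C2-C3 forms and O4-C1 forms, while C2-N9 drops to a single bond and C3-C1 drops to a single bond. The product is a five-membered ring of N9, C2, C3, C1 and O4, with the methyl and methoxy groups both on C3.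

From the structures the forecaster reasoned that O4 would be the nucleophilic end of the dipole and C2 the electrophilic end. It expected C1 to be the site of highest electron density on the alkene and C3 to be the more electron-poor carbon. The forecaster argued that this polarisation should lower the barrier relative to a plain alkene, mistakenly taking it to be complementary, when the drawn step in fact joins nucleophilic O4 to electron-rich C1 and electrophilic C2 to electron-poor C3. The ester group was expected to act mainly inductively and to make the nitrone a slightly better electrophile. The quaternary centre at C3 was expected to cost some energy, and that cost should temper the supposed gain from the polarisation. For the overall balance the forecaster reasoned that two pi bonds would be traded for two sigma bonds. The loss of conjugation should weigh against this, but the step should still be solidly exothermic.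

The setting, unless another is named: electronic energy, ωB97M-V/def2-TZVP//B3LYP-D3(BJ)/def2-SVP, the gas phase, with a barrier measured from the separated molecules. For this saddle point the calculation finds a 21.3 kcal/mol barrier above the separated molecules, in electronic energy at ωB97M-V/def2-TZVP//B3LYP-D3(BJ)/def2-SVP in the gas phase. The blind forecast of 13.5 kcal/mol for the barrier in electronic energy above the separated molecules at ωB97M-V/def2-TZVP//B3LYP-D3(BJ)/def2-SVP in the gas phase proved 7.8 kcal/mol too low.

Next in line stands a 22.5 kcal/mol barrier above the separated molecules, in electronic energy with zero-point energy at ωB97M-V/def2-TZVP//B3LYP-D3(BJ)/def2-SVP in the gas phase. Then comes a 21.8 kcal/mol barrier above the separated molecules, in enthalpy at ωB97M-V/def2-TZVP//B3LYP-D3(BJ)/def2-SVP in the gas phase. Beyond that lies a 35.2 kcal/mol barrier above the separated molecules, in free energy (harmonic, 1 atm) at ωB97M-V/def2-TZVP//B3LYP-D3(BJ)/def2-SVP in the gas phase. The treatment of the low modes brings a 36.1 kcal/mol barrier above the separated molecules, in free energy (low modes after Grimme, 1 atm) at ωB97M-V/def2-TZVP//B3LYP-D3(BJ)/def2-SVP in the gas phase.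

A free energy for dissolved molecules is quoted for a standard state of unit molar concentration for every species, where the other convention fixes the pressure. On that footing the two treatments give a 33.3 kcal/mol barrier above the separated molecules, in free energy (harmonic, 1 M) at ωB97M-V/def2-TZVP//B3LYP-D3(BJ)/def2-SVP in the gas phase and a 34.2 kcal/mol barrier above the separated molecules, in free energy (low modes after Grimme, 1 M) at ωB97M-V/def2-TZVP//B3LYP-D3(BJ)/def2-SVP in the gas phase.

The step ends with a -18.2 kcal/mol reaction energy between the minima at the two ends of the path, in electronic energy at B3LYP-D3(BJ)/def2-SVP in the gas phase. The calculation also holds a -25.8 kcal/mol reaction energy between the minima at the two ends of the path, in electronic energy at ωB97M-V/def2-TZVP//B3LYP-D3(BJ)/def2-SVP in the gas phase. The balance stands at a -29.9 kcal/mol reaction energy between the separate, relaxed molecules of the two sides, in electronic energy at ωB97M-V/def2-TZVP//B3LYP-D3(BJ)/def2-SVP in the gas phase. The blind forecast of -30.0 kcal/mol for the reaction energy in electronic energy between the separate, relaxed molecules of the two sides at ωB97M-V/def2-TZVP//B3LYP-D3(BJ)/def2-SVP in the gas phase proved 0.1 kcal/mol too low, which counts as a hit.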